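Start with what you can read off the two drawn rings, `CC(=O)c1ccc([C:3]2=[C:2](Cl)[C:5](=[O:4])[C:7](=[O:1])[O:6]2)cc1` and `[O:1]=[C:7]1[O:6][C:3](OC(F)(F)F)=[C:2](Cl)[C:5]1=[O:4]`. Each is a five-membered ring holding one oxygen. Chlorine sits on C2, carbonyl oxygens sit on C5 and C7, and O6 joins C7 to C3. What differs between the two? One group, the one on C3: 4-acetylphenyl in one member, trifluoromethoxy in the other.

And what happens to the ring? Read it from `CC(=O)c1ccc([C:3]2=[C:2](Cl)[C:5](=[O:4])[C:7](=[O:1])[O:6]2)cc1>>CC(=O)c1ccc([C:3]([C:2](Cl)=[C:5]=[O:4])=[O:6])cc1.[C-:7]#[O+:1]`. The bonds O6-C7 and C7-C5 break, and C7 leaves with O1 as carbon monoxide. O6-C3 rises to a double bond, C2-C3 drops to a single bond, C5-C2 rises to a double bond and C7-O1 rises to a triple bond. So the changed group stands directly on an atom whose bonds change.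

What should that do? The forecaster reasoned that the trifluoromethoxy group would make C3 electrophilic and that O6 would push into it readily. It expected the ester carbonyl formed at C3 to be a strong and stable unit. It judged that the ketone carbonyl of the 4-acetylphenyl member would be weaker and that this member would give up conjugation at the transition state. The forecaster concluded that the trifluoromethoxy member should have the lower barrier, and it guessed a figure for the gap.

What follows is electronic energy at ωB97M-V/def2-TZVP on geometries from B3LYP-D3(BJ)/def2-SVP in the gas phase wherever nothing else is named, with each barrier counted from the reactant at its lowest located minimum. The blind forecast that the trifluoromethoxy member would have the lower barrier holds: the barrier in electronic energy above the reactant at its lowest located minimum at ωB97M-V/def2-TZVP//B3LYP-D3(BJ)/def2-SVP in the gas phase for the trifluoromethoxy member, 17.3 kcal/mol, is lower than that for the 4-acetylphenyl member, 32.6 kcal/mol. On the size of the gap, the blind forecast of 2.0 kcal/mol for the gap by which the trifluoromethoxy member would lie below the other, both barriers taken in electronic energy above the reactant at its lowest located minimum at ωB97M-V/def2-TZVP//B3LYP-D3(BJ)/def2-SVP in the gas phase, came out 13.3 kcal/mol too small. What does the change do to the barrier, then, going from one member to the other? The barrier in electronic energy above the reactant at its lowest located minimum at ωB97M-V/def2-TZVP//B3LYP-D3(BJ)/def2-SVP in the gas phase of the trifluoromethoxy member lies 15.3 kcal/mol below that of the 4-acetylphenyl member.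

Now walk to the two transition states and take the breaking bonds one at a time. O6 is bonded to C3. The bond to ask about is O6-C7. The 4-acetylphenyl member shows O6-C7 at 2.17 Å at the transition state of the 4-acetylphenyl member, and the trifluoromethoxy member shows O6-C7 at 2.20 Å at the transition state of the trifluoromethoxy member. What about the other breaking bond, C7-C5? C7-C5 at the transition state of the trifluoromethoxy member, 1.98 Å, is shorter than that bond at the transition state of the 4-acetylphenyl member, 2.15 Å.

How far has each bond come? The bond orders are of Wiberg's kind, in the IAO basis, at B3LYP-D3(BJ)/def2-SVP. The mean share of their change in bond order that the two breaking bonds have made at the transition state of the trifluoromethoxy member, 68%, is smaller than that at the transition state of the 4-acetylphenyl member, 74%. Within each member, set the two bonds against each other: at the transition state of the 4-acetylphenyl member, O6-C7 is further along than C7-C5, and at the transition state of the trifluoromethoxy member, O6-C7 is further along than C7-C5. How evenly do they change? The synchronicity at the transition state of the 4-acetylphenyl member, 0.89, is larger than that at the transition state of the trifluoromethoxy member, 0.77. And where on the path do the saddle points stand? The transition state is late in both members. Where does the step end? The reaction energy in electronic energy between the separate, relaxed molecules of the two sides at ωB97M-V/def2-TZVP//B3LYP-D3(BJ)/def2-SVP in the gas phase for the trifluoromethoxy member, 3.4 kcal/mol, is lower than that for the 4-acetylphenyl member, 20.1 kcal/mol. For a second look at the two barriers, the barrier in electronic energy above the reactant at its lowest located minimum at B3LYP-D3(BJ)/def2-SVP in the gas phase for the 4-acetylphenyl member, 35.0 kcal/mol, is higher than that for the trifluoromethoxy member, 17.9 kcal/mol.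

And the C7-C5 distance at the transition state, does it go along with the barrier here?

In this pair the lower barrier in electronic energy above the reactant at its lowest located minimum at ωB97M-V/def2-TZVP//B3LYP-D3(BJ)/def2-SVP in the gas phase goes with the shorter C7-C5 distance at the transition state.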